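`O=C(C(F)(F)F)[C@:5]1(C(F)(F)F)[CH2:8][C:2](=O)[O:6]1>>O=[C:2]=[CH2:8].O=C(C(F)(F)F)[C:5](C(F)(F)F)=[O:6]`

`O=[C:2]1[CH2:8][C@@:5](c2ccoc2)(C(F)(F)F)[O:6]1>>O=[C:2]=[CH2:8].FC(F)(F)[C:5](c1ccoc1)=[O:6]`

One class holds both reactions shown: taken from left to right as drawn, either one is a [2+2] cycloreversion of a beta-lactone to a ketene and a carbonyl compound.

The single change between the two starting lactones is the group on C5. The reaction drawn first is the trifluoroacetyl member, with a trifluoroacetyl group in that place, and the one drawn second is the 3-furyl member, with a 3-furyl group there. Each left-hand side is one molecule, built on a four-membered ring. The ring atoms, in order, are C5, C8, C2 and O6, and C2 carries the ring's carbonyl oxygen. Each right-hand side is two separate molecules: ketene, made up of C2, C8 and the oxygen on C2, and a carbonyl compound built around C5 and O6. In both members, C8-C5 and O6-C2 are gone from the right-hand side. C8-C2 rises to a double bond, and C5-O6 rises to a double bond. The changed group stands directly on C5, an atom whose bonds change, on both sides of each reaction: on the left C5 is a ring carbon, on the right a carbonyl carbon. In the trifluoroacetyl member the group is attached through its own carbonyl carbon, and the right-hand molecule has two carbonyl carbons bonded to each other. In the 3-furyl member the group is attached through a carbon of the furan ring, and the right-hand molecule is a ketone with that ring on C5.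

Structures are not part of the comparison: reactants and products are the gas-phase ones in both media; right-hand side less left-hand side, taken between the separate, relaxed molecules of the two sides: that is either member's reaction energy; a difference of 1.0 kcal/mol or less is too close to call; above that, the lower reaction energy is the more negative or less positive one; the reaction energies compared are electronic ones, from the single level B3LYP-D3(BJ)/def2-SVP. Taken in the gas phase, the reaction energy is 37.5 kcal/mol in the trifluoroacetyl member's case and 29.3 kcal/mol in the 3-furyl member's: a difference of 8.2 kcal/mol, and the 3-furyl member lies lower. For the reaction energy in a conductor-like polarizable continuum model of toluene the calculation returns 37.9 kcal/mol for the trifluoroacetyl member and 29.2 kcal/mol for the 3-furyl member; the difference comes to 8.7 kcal/mol, and the lower value belongs to the 3-furyl member. The difference, the 3-furyl member's reaction energy less the trifluoroacetyl member's, is what a formal exchange would cost or give: the 3-furyl member's reaction forwards together with the trifluoroacetyl member's backwards. The shifts from the gas phase to the conductor-like model of toluene are +0.4 kcal/mol (the trifluoroacetyl member) and -0.1 kcal/mol (the 3-furyl member); that takes the difference from -8.2 kcal/mol to -8.7 kcal/mol: a change of 0.5 kcal/mol. In this class, where 170 pairs of 138 reactions are counted, this change of medium shifts a reaction energy by 0.2 kcal/mol and the difference within a pair by 0.2 kcal/mol, median sizes; in eight pairs out of ten the difference changes by at most 0.5 kcal/mol; for the 136 pairs that can be ranked in the gas phase, the ranking in the conductor-like model of toluene is the same in 135, reversed in none and too close to call in 1; this pair was itself counted. If the pair is a new one of this class, the difference in the gas phase serves as the estimate in the conductor-like model of toluene, to within 0.5 kcal/mol eight times out of ten; the lower member stays the lower in 135 of 136 pairs that can be ranked; here the difference is no steadier than a single reaction energy, whose median shift is 0.2 kcal/mol against 0.2 kcal/mol; the 0.5 kcal/mol reflects how the differences scatter, not how accurate the continuum model is. The rule, applied to this pair, misses by 0.5 kcal/mol, within the 0.5 kcal/mol allowed; the ranking is the same both times: the 3-furyl member lies lower in the gas phase and in the conductor-like model of toluene.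

How often such an estimate holds was counted on some computed cases of the class; for further cases it may hold less often.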